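Question: which bonds change when `C[N-:1]/[NH+:8]=[N:3]\O.[CH4:2]>>C[N:1]([NH:8][NH:3]O)[CH3:2]` runs from left to right, what does the transition state look like, and how high is the barrier?

Answer: The bonds change in a ring of five atoms: N1, N8, N3, H2 and C2. Partner A is `C[N-:1]/[NH+:8]=[N:3]\O`, which bears N1, N3 and N8, and partner B is `[CH4:2]`, which bears C2 and H2. In partner A, N1 carries a methyl group and the formal negative charge, N8 carries the formal positive charge and a double bond to N3, and N3 carries a hydroxyl group. Two bonds must form, C2-N1 and N3-H2, and one must break, C2-H2. H2 moves from carbon to N3, and the carbon of partner B joins N1. In the product, N8-N3 is drawn as a single bond.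

Do these changes run in one event, or through an intermediate? Along the path the bonds change in one stage. How long are the reacting bonds at the saddle point? The optimised structure has C2-N1 at 2.38 Å and N3-H2 at 1.23 Å and C2-H2 at 1.47 Å at the transition state.

To gauge how far each bond has come, note that the charges are IAO charges and the bond orders are of Wiberg's kind, in the IAO basis, at B3LYP-D3(BJ)/def2-SVP. Which of the two new bonds has come further? The bond order of C2-N1 at the transition state, 0.40, is smaller than that of N3-H2, 0.53. At the transition state, N3-H2 is further along than C2-N1. The two nitrogen-nitrogen links stand at a bond order of 1.32 for N1-N8 at the transition state and a bond order of 1.09 for N8-N3. Where does this point lie between the two ends of the step? On average the three forming and breaking bonds stand at 52% of their change in bond order, and the saddle point is central, with a synchronicity of 0.88 at the transition state.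

Which partner gives electrons? Partner B has given up 0.04 e of charge at the transition state, and partner A has taken up 0.04 e of charge at the transition state. At the atom that receives the carbon, the charge runs from -0.33 e on N1 at the reactant end of the path to -0.20 e on N1 at the transition state.

How high is the climb to this saddle point? Energies are given in electronic energy at ωB97M-V/def2-TZVP//B3LYP-D3(BJ)/def2-SVP in the gas phase, unless something else is named, and a barrier is counted from the separated molecules. The calculation gives a 66.0 kcal/mol barrier in electronic energy above the separated molecules at ωB97M-V/def2-TZVP//B3LYP-D3(BJ)/def2-SVP in the gas phase.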